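The bonds to be made and broken can be named atom by atom from the labelled reaction `CS(=O)(=O)/[CH:3]=[CH:5]/[CH:9]=[CH2:1].C=C[CH:7]=[O:8]>>C=C[C@H:7]1[CH2:1][CH:9]=[CH:5][C@@H:3](S(C)(=O)=O)[O:8]1`. The step drawn here, read from left to right, is a hetero-Diels-Alder reaction of a diene with a heterodienophile. The diene is `CS(=O)(=O)/[CH:3]=[CH:5]/[CH:9]=[CH2:1]`, an open chain of four carbons in the sequence C3, C5, C9, C1, with double bonds at C5-C3 and C1-C9 and a single bond at C9-C5. C1 is its methylene end. The other end, C3, carries one hydrogen and a methylsulfonyl group attached through sulfur, and the double bond C5-C3 is drawn trans. The partner is `C=C[CH:7]=[O:8]`, acrolein: its carbonyl carbon C7 is double-bonded to O8 and carries one hydrogen and a vinyl group. That vinyl group stands outside the bond changes as drawn. Two bonds form: C1-C7 joins the methylene end of the diene to the carbonyl carbon, and C3-O8 joins the sulfonyl-bearing end to the carbonyl oxygen. No bond breaks outright. Instead, C1-C9 drops to a single bond, C5-C3 drops to a single bond, and C7-O8 drops to a single bond, while C9-C5 rises to a double bond. The transition state of this step is endo, and at it the reacting atoms C1, C9, C5, C3, O8 and C7 form a ring of six atoms. The product `C=C[C@H:7]1[CH2:1][CH:9]=[CH:5][C@@H:3](S(C)(=O)=O)[O:8]1` is a six-membered ring of five carbons and one oxygen, with C9-C5 as its one double bond. O8 now links C7, which bears the vinyl group and a hydrogen, to C3, which bears the methylsulfonyl group and a hydrogen. Both barriers are electronic energies in the gas phase, counted from the separated molecules, on geometries from B3LYP-D3(BJ)/def2-SVP. 24.9 kcal/mol at M06-2X/def2-TZVP, 25.8 kcal/mol at ωB97M-V/def2-TZVP: this step's barrier moves by +0.9 kcal/mol between the two. The class's own record, 638 steps computed alike: a median move of -0.2 kcal/mol, eight of ten from -1.2 kcal/mol to +0.8 kcal/mol: this step lies over the upper end of that span. Between M06-2X/def2-TZVP and ωB97M-V/def2-TZVP the class's median move is small, -0.2 kcal/mol: on a next step of this class computed alike it is the allowance that counts: 1.0 kcal/mol around the barrier at M06-2X/def2-TZVP with the median added, as in eight of ten or more of these steps. For this step the sum is 24.7 kcal/mol and the barrier at ωB97M-V/def2-TZVP 25.8 kcal/mol: 1.1 kcal/mol apart, outside the allowance.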